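In `CCC[C:5]#[N+:4][N-:2]/[CH:1]=[N:9]/C>>CCC[c:5]1[n:4][n:2][cH:1][n:9]1C`, the one bond that has to be made is C5-N9, and the drawing shows none that has to break. The remaining change lies along the chain: C5-N4 is drawn as a triple bond on the left, N2-C1 as a single bond and C1-N9 as a double bond, and all three end up inside a ring. The step drawn here, read from left to right, is a ring closure of an N-imidoyl nitrile imine to a 4H-1,2,4-triazole.

Which groups sit on the reacting atoms? C5 carries the propyl group, N9 carries the methyl group, and C1 carries one hydrogen. N4 bears the formal plus charge and N2 the formal minus charge. The product is a five-membered ring with no formal charges left.

A drawing of the two ends leaves several matters open, so each needs asking in turn. Does the change run along a single stretch of path, or does it pause somewhere on the way? Along the path the bonds change in one stage.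

Is there a genuine saddle point between the two ends? The optimised structure has a single imaginary frequency of 216i cm-1. How close have the two ends of the chain come there? The structure shows C5-N9 measuring 2.46 Å at the transition state, and the path ends with C5-N9 measuring 1.38 Å at the product end of the path.

A distance alone is a poor measure of bonding, and here bond orders are Wiberg bond orders in the IAO basis and charges are IAO charges, at B3LYP-D3(BJ)/def2-SVP. How much of the new bond exists at that point? The saddle point has a C5-N9 bond order of 0.20 at the transition state, and C5-N9 has covered 11% of the way to its product bond order.

What about the bonds along the chain? The same structure shows a C5-N4 bond order of 2.26, an N2-C1 bond order of 1.22 and a C1-N9 bond order of 1.71.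

What happens to the charges on the two atoms being joined? The calculation assigns a charge of 0.07 e on C5 at the reactant end of the path and a charge of 0.14 e on C5 at the transition state. The partner atom shows a charge of -0.36 e on N9 at the reactant end of the path and a charge of -0.35 e on N9 at the transition state.

Where does all this place the structure between reactant and product? The saddle point is early.

Only the energies remain to be settled, and for those, what follows is enthalpy at ωB97M-V/def2-TZVP on geometries from B3LYP-D3(BJ)/def2-SVP in the gas phase, with each barrier counted from the minimum at the reactant end of the path, wherever nothing else is named. How high is the climb? The calculation gives a 4.0 kcal/mol barrier at ωB97M-V/def2-TZVP//B3LYP-D3(BJ)/def2-SVP in the gas phase, in enthalpy, above the minimum at the reactant end of the path. And where does the step end? The path closes with a reaction energy of -58.3 kcal/mol at ωB97M-V/def2-TZVP//B3LYP-D3(BJ)/def2-SVP in the gas phase, in enthalpy, between the minima at the two ends of the path.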